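As drawn, the step reads `CC(C)(O)/C=C/C=C1/COC(=O)[C@H]2C3=CC[C@@H]([OH:7])[C@@](C)(CC[C@H]12)C3.Cn1cc[n+:6]([C:2](C)=O)c1.CC(C)[C:3](=O)[O-:1]>>CC(C)(O)/C=C/C=C1/COC(=O)[C@H]2C3=CC[C@@H]([O:7][C:2](C)=O)[C@@](C)(CC[C@H]12)C3.CC(C)[C:3](=O)[OH:1].Cn1cc[n:6]c1`. On the left, the substrate bears a secondary hydroxyl group, O7-H7, on a ring carbon. The ring carbon beside it carries a methyl group and has no hydrogen. The acetyl methylimidazolium has its acetyl carbon C2 bonded to N6, and its ring bears the positive charge. The isobutyrate bears the negative charge on O1. On the right, O7 is bonded to C2 in an acetate ester, the former H7 sits on O1 in the neutral acid, and N6 belongs to neutral methylimidazole. O7-C2 and H7-O1 form; C2-N6 and O7-H7 break. The tertiary alcohol on the side chain and the ring ester look the same on both sides of the drawing.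

As drawn, the step is an acyl transfer from an acyl imidazolium ion to an alcohol, with a carboxylate taking the proton.

The forecaster was shown the structures, the changing bonds, the method and what was asked, and no number. The forecaster reasoned that the acetyl carbon was very electrophilic and that the cationic ring was an excellent leaving group. The forecaster expected the main costs to be bending the flat acyl unit toward a tetrahedral shape and partly giving up the ion-pair attraction as charge moved. The forecaster thought the methyl-bearing ring carbon beside the alcohol would also hinder approach to C2 somewhat. The forecaster pictured one controlling transition state with a tetrahedral-like carbon at C2. The forecaster expected C2-N6 to be loosened and unbroken at that carbon because the leaving group should depart easily. The forecaster reasoned that an alkoxide was much more basic than a carboxylate, so H7 should stay on O7 until the new carbon-oxygen bond had developed. The forecaster argued that the hydroxyl group would then become strongly acidic and that H7 would move substantially toward O1. O7-H7 should therefore be clearly stretched with the proton partly shared.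

Structures and energies stem from a neural network potential, OrbMol v2. The potential imitates ωB97M-V/def2-TZVPD. A small network taught on similar steps at the potential's target DFT level corrected each electronic energy. For the energies, the measure is gas-phase electronic energy, from the starting minimum; at the reactant end the molecules form one complex. For the step as a whole, the computation shows a -19.6 kcal/mol reaction energy, from start to end of the path, where the products lie together as one complex. The saddle point stands at a barrier of 9.6 kcal/mol, and the blind forecast of 12.0 kcal/mol for the barrier was 2.4 kcal/mol too high. Only one starting arrangement and conformer of the partners was followed.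

Now to the geometry, beginning with the ester link, which shows O7-C2 at 1.83 Å in the transition structure, set beside O7-C2 at 1.35 Å at the path's end. The bond orders are of Wiberg's kind, computed with GFN2-xTB. Among the heavy atoms the optimised structure shows O7-C2 with a bond order of 0.40 in the transition structure and C2-N6 with a bond order of 0.79, along with C3-O1 with a bond order of 1.34 in the carboxylate group.

For the leaving ring, the geometries show C2-N6 at 1.45 Å at the reactant end of the path and C2-N6 at 1.53 Å at the transition state. The forecast of 1.75 Å for C2-N6 lay 0.22 Å too long.

That leaves the proton, shared between two oxygens, with O7-H7 with a bond order of 0.45 and H7-O1 with a bond order of 0.36. On the carboxylate side, the computed structures have H7-O1 at 1.26 Å in the transition state and H7-O1 at 0.98 Å at the end of the path. On the hydroxyl side, they have O7-H7 measuring 0.99 Å at the reactant end of the path and O7-H7 at 1.16 Å at the saddle. The forecast of 1.20 Å for O7-H7 came out 0.04 Å too long. Zero-point energy is missing from the electronic energies, while a hydrogen moves in this step. The path ends with the imidazole off the carbon, and a shallow adduct in between cannot be ruled out at the reference level.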